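What the forecaster could see was the drawn reaction, `c1(/C(N)=N/CC=C)ccc(cc1)C(N[c:9]1ccc2CC[C@@H](C[c:3]2[cH:8]1)CC(O)=O)=O.[CH3:2]>>C(/N=C(/c1ccc(C(N[C:9]2[C@H:8]([C:3]3C[C@H](CCC3=CC=2)CC(O)=O)[CH3:2])=O)cc1)N)C=C`, with the changing bonds, the level and the medium; what it could not see was any number from the calculation. The drawing shows an attack of a small carbon radical on a carbon of a six-membered aromatic ring. As drawn, C8 carries a hydrogen and lies between C9, which bears the amide nitrogen, and C3, a ring-fusion carbon. In the product, C8 also bears C2, the methyl carbon. C8-C2 forms, and C3-C8 becomes a single bond, as does C9-C8.

From these structures the forecaster reasoned that the new carbon-carbon bond would repay the lost stabilisation of the aromatic ring only in part. It pictured an adduct radical with spin on C3 and C9 among other ring carbons. It thought polar effects should be small for a nearly neutral methyl radical. The forecaster judged that the amide nitrogen on C9 could stabilise the developing spin. The forecaster judged that the alkyl group on C3 should help slightly in the same way. It concluded that the electronic barrier should lie somewhat below that of plain benzene. The forecaster argued that a bimolecular association should add a free-energy cost for lost translational and rotational entropy. The forecaster assumed that this cost would stack on the electronic barrier to give its free-energy barrier. The forecaster pictured an early-to-central transition state. It inferred a long C8-C2 distance there, and it thought the substituents should make that transition state only a little earlier.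

The zero is the separated molecules, in gas-phase free energy (298 K and 1 atm, low modes treated after Grimme). The neural network potential OrbMol v2 provided both energies and geometries. For the step as drawn, the calculation arrives at a barrier that comes to 17.8 kcal/mol. The blind guess of 17.0 kcal/mol for the barrier lies 0.8 kcal/mol under the calculated value. The energy balance of the step is a reaction energy that comes to -5.4 kcal/mol between the separate, relaxed molecules of the two sides. At this level the step is downhill, so the guess that the new bond would repay the lost aromatic stabilisation only in part did not hold. The path was traced from one initial conformer.

Turning to the geometry of the ring, the calculation finds C3-C8 measuring 1.39 Å at the reactant end of the path and C9-C8 at 1.39 Å at the reactant end of the path. Next come C3-C8 at 1.41 Å at the saddle and C9-C8 at 1.42 Å in the transition state. Then come C3-C8 at 1.51 Å at the product end of the path, C9-C8 at 1.50 Å at the product end of the path and C8-C2 at 1.55 Å at the path's product end. Attention then goes to the forming bond, with C8-C2 measuring 2.20 Å in the transition structure. The forecast of 2.27 Å for C8-C2 is 0.07 Å longer than the calculated value. The potential approximates ωB97M-V/def2-TZVPD. A shift fitted to DFT on like steps raised the energy of the separated reactants by four tenths of a kcal/mol.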